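In `C=[CH:9][N:1](O)[C:6](C)=O>>C[CH:6]=O.C=[C:9]=[N:1]O`, which bonds among C6-H9, C9-H9, N1-C6 and N1-C9 have to be made and broken, and what barrier does the step carry? The steps of one class all share one pattern of changing bonds between the same elements; in this step a carbon-hydrogen bond forms, a carbon-hydrogen bond breaks, a carbon-nitrogen bond breaks and a carbon-nitrogen single bond becomes a double bond; the members are steps that start from one molecule, taken from two public data sets and computed anew. In the steps of one class the same bonds change and the same ones share an atom; the members have at most 10 non-hydrogen atoms.

C6-H9 is the new bond, C9-H9 and N1-C6 break, and N1-C9 rises to a double bond. The reactant is an amide whose nitrogen N1 carries three groups: a hydroxyl group, a vinyl group attached through C9, and an acetyl group attached through its carbonyl carbon C6. C9 bears H9 and is double-bonded to a terminal methylene carbon. C6 bears a methyl group and the carbonyl oxygen. H9 starts on C9 and ends on C6, and these two carbons are both neighbours of N1. At the saddle point, the reacting atoms C6, H9, C9 and N1 form a ring of four atoms. One molecule gives two. The first is acetaldehyde, in which C6 now bears the former H9. The second is a ketenimine, in which C9 has no hydrogen and carries two cumulated double bonds, and N1 has C9 as its one carbon neighbour.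

In this class one molecule passes through the saddle point; level, geometries and harmonic frequencies: B3LYP-D3(BJ)/def2-SVP, gas phase; both barriers count from the minimum at the reactant end of the path. Vibrations keep half a quantum each even at absolute zero: the zero-point energy; its change on the way to the saddle point goes into the barrier. A correction of -4.9 kcal/mol leads from this step's barrier of 97.3 kcal/mol in electronic energy to 92.4 kcal/mol with zero-point energy. In the 83 steps counted for this class the median correction is -4.1 kcal/mol, four in five from -5.1 kcal/mol to -3.6 kcal/mol; this step's correction lies inside that range. The rule to carry over: electronic barrier less 4.1 kcal/mol gives the barrier with zero-point energy, within 1.0 kcal/mol for at least four in five counted steps. On this step the rule predicts 93.2 kcal/mol, the calculation finds 92.4 kcal/mol, 0.8 kcal/mol away, inside the margin.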